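Here is the reaction as drawn, and you can start with what sits at each reacting atom: `C[C:5]#[N+:2][N-:9][C:8](C1CCC1)=[C:7](C)[CH3:10]>>C/[CH:5]=[N:2]/[N:9]=[C:8](/C1CCC1)[C:7](C)=[CH2:10]`. On the left, C5 carries a methyl group and a triple bond to N2; N2 bears the positive charge and N9 the negative one. What stands beyond the dipole? N9 is bonded to C8, which carries a cyclobutyl ring and a double bond to C7. C7 holds two methyl groups, and one of them, C10, carries H10. As drawn, from left to right, this step is a [1,6] shift of hydrogen from a methyl group, cis to the dipole on the far carbon of the vinyl group, to the nitrile carbon of an N-vinyl nitrile imine, giving an azine. This shift is one of two rival steps of this nitrile imine, and this calculation does not show it to beat the other, ring closure to a 4H-pyrazole. Which bonds change? H10-C10 breaks and H10-C5 forms. C10-C7 rises to a double bond, C8-N9 rises to a double bond, and C7-C8 drops to a single bond. And what is new in the azine? C5 now bears the former H10 beside its methyl group and has a double bond to N2, where the reactant has a triple bond. C10 is a methylene end, and neither nitrogen carries a formal charge. Electronic energies in the gas phase, barriers from the reactant at its lowest located minimum; both levels on geometries from B3LYP-D3(BJ)/def2-SVP. The barrier of this step: 24.0 kcal/mol at M06-2X/def2-TZVP; 22.5 kcal/mol at ωB97M-V/def2-TZVP; the move, -1.5 kcal/mol. Computed alike, 99 steps of its class show a median move of -1.9 kcal/mol; the middle eight tenths reach from -3.8 kcal/mol to -1.4 kcal/mol: this step lies inside that span. What carries over to a next step computed alike is the barrier at M06-2X/def2-TZVP plus the class's median, with an allowance of 1.9 kcal/mol, as an estimate of the barrier at ωB97M-V/def2-TZVP: it held in eight of ten or more of these steps. Left as it stands, this step's 24.0 kcal/mol at M06-2X/def2-TZVP lies 1.5 kcal/mol from its barrier at ωB97M-V/def2-TZVP; counting the median in, the sum is 22.1 kcal/mol, the distance 0.4 kcal/mol: within the allowance. None of the 99 steps counted is this step.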